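`C[SiH:4](C)[CH2:2][C:1](C1CCCC1)=[O:6]`

What does putting a cyclopentyl group in place of the hydrogen on C1 do to this shift of silicon from carbon to oxygen?

Let us start with the drawings. The cyclopentyl member is `C[SiH:4](C)[CH2:2][C:1](C1CCCC1)=[O:6]>>C[SiH:4](C)[O:6][C:1](C1CCCC1)=[CH2:2]`, and the hydrogen member is `C[SiH:4](C)[CH2:2][CH:1]=[O:6]>>C[SiH:4](C)[O:6][CH:1]=[CH2:2]`. In both, Si4 carries two methyl groups and a hydrogen and is bonded to C2, a methylene carbon. C2 is joined to the carbonyl carbon C1, which bears the double bond to O6. Over the step, Si4-O6 forms and Si4-C2 breaks, while C2-C1 rises to a double bond and C1-O6 drops to a single bond. The group that varies sits on C1, the carbon between C2 and O6, one atom away from the two bonds to Si4.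

What would you predict from that alone? A forecaster who saw only the structures reasoned that the alkyl group would push electron density into the carbonyl and make O6 more nucleophilic toward silicon. It also reasoned that the alkyl group would stabilise the forming carbon-carbon double bond, and that a more downhill reaction would carry a lower transition state. The hydrogen member was expected to have a less nucleophilic oxygen and a less substituted alkene forming. The forecaster mistakenly reasoned that the substituent stays remote from the bonds that change (in fact the group sits on C1, whose bonds to C2 and O6 both change order), and it expected the cyclopentyl member to have the lower barrier by a definite gap.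

Unless something else is named, an energy here is an electronic energy at ωB97M-V/def2-TZVP on geometries from B3LYP-D3(BJ)/def2-SVP in the gas phase, and a barrier is counted from the reactant at its lowest located minimum. The blind forecast that the cyclopentyl member would have the lower barrier holds: the barrier in electronic energy above the reactant at its lowest located minimum at ωB97M-V/def2-TZVP//B3LYP-D3(BJ)/def2-SVP in the gas phase for the cyclopentyl member, 30.4 kcal/mol, is lower than that for the hydrogen member, 31.8 kcal/mol. The barrier in electronic energy above the reactant at its lowest located minimum at ωB97M-V/def2-TZVP//B3LYP-D3(BJ)/def2-SVP in the gas phase of the cyclopentyl member lies 1.4 kcal/mol below that of the hydrogen member. The blind forecast of 2.0 kcal/mol for the gap by which the cyclopentyl member would lie below the other, both barriers taken in electronic energy above the reactant at its lowest located minimum at ωB97M-V/def2-TZVP//B3LYP-D3(BJ)/def2-SVP in the gas phase, came out 0.6 kcal/mol too large, which counts as a hit.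

Now let us look inside each transition state. Charges are IAO charges and bond orders are Wiberg bond orders in the IAO basis, at B3LYP-D3(BJ)/def2-SVP. The group on C1 stands beside both O6 and C2. The bonds to ask about are Si4-O6 and Si4-C2. At the transition state of the hydrogen member, Si4-C2 and Si4-O6 are about equally far along. At the transition state of the cyclopentyl member, Si4-O6 and Si4-C2 are about equally far along. The transition state is central in both members. Across the pair, the two members are about the same in the share of its change in bond order that Si4-O6 has made, the share of its change in bond order that Si4-C2 has made, the charge on Si4 and the charge on C2, all at the transition state. On O6, the charge on O6 at the transition state of the hydrogen member, -0.47 e, is more positive than that at the transition state of the cyclopentyl member, -0.51 e.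

The step ends at `C=CO[SiH](C)C` for the hydrogen member and at `C=C(O[SiH](C)C)C1CCCC1` for the cyclopentyl member, and the reaction energy in electronic energy between the separate, relaxed molecules of the two sides at ωB97M-V/def2-TZVP//B3LYP-D3(BJ)/def2-SVP in the gas phase for the hydrogen member, -11.5 kcal/mol, is lower than that for the cyclopentyl member, -9.1 kcal/mol. The forecaster's guess that the cyclopentyl member would have the more downhill reaction does not hold at this level. Finally, the barrier in electronic energy above the reactant at its lowest located minimum at B3LYP-D3(BJ)/def2-SVP in the gas phase for the hydrogen member, 35.0 kcal/mol, is higher than that for the cyclopentyl member, 33.7 kcal/mol.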